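Which bonds are new on the product side of this step, which are gone, and between which labelled atoms?

In `COC(OC)[C:7](=[CH2:9])[CH2:6][N+:3](C)(C)[O-:1]>>COC(OC)[C:7]([CH2:9][O:1][N:3](C)C)=[CH2:6]`, the methylene carbon C6 carries the nitrogen N3, and N3 holds the oxygen O1 and two methyl groups; next to C6 stands C7, which bears a dimethoxymethyl group and a double bond to a second methylene carbon, C9. As drawn, from left to right, this step is a [2,3]-Meisenheimer rearrangement of an allylic amine oxide.

The reactant, `[CH2:9]=[C:7]([CH2:6][N+:3](C)(C)[O-:1])C(OC)OC`, is an amine oxide, neutral overall, with a formal positive charge on N3 and a formal negative charge on O1. The product, `[CH2:6]=[C:7]([CH2:9][O:1][N:3](C)C)C(OC)OC`, is an isomer of the reactant and has no formal charges: in it, O1 stands between C9 and N3, and N3 is a neutral nitrogen with three single bonds. In the reactant the atoms O1, N3, C6, C7 and C9 form an open chain of five, with O1 and C9 as its two ends. C9-O1 forms, a new bond that joins these two ends. C6-N3 breaks, so the nitrogen is gone from C6 on the product side. C9-C7 drops to a single bond, and C7-C6 rises to a double bond. C6 is now the methylene end of the double bond, and C9 is the methylene carbon that carries oxygen.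

For both reaction energies the reactant side's energy is taken off the product side's: a difference between the reactant and the product, each at its lowest located minimum; the level is B3LYP-D3(BJ)/def2-SVP in the gas phase, for geometries and harmonic frequencies too; throughout this class one molecule becomes another. The correction of this step is -0.7 kcal/mol: its reaction energy is -12.7 kcal/mol in electronic energy and -13.4 kcal/mol with zero-point energy. Zero-point energy is what vibrations hold even at absolute zero; as many molecules leave as entered, and what changes is how stiff the vibrations are. Across all classes, over 14,077 computed steps in which one molecule becomes another (none larger than 26 non-hydrogen atoms), the correction has a median of 0.0 kcal/mol, and four in five lie between -0.9 kcal/mol and +1.8 kcal/mol; a step of an unknown class can go by its electronic reaction energy alone, give or take 1.8 kcal/mol. For the 33 steps counted in this class alone the correction has a median of -0.7 kcal/mol and spans -1.0 kcal/mol to -0.1 kcal/mol in four cases of five; this step's own correction lies inside that range. The reaction energy with zero-point energy of a further step of this class is estimated by its electronic reaction energy less 0.7 kcal/mol, the margin being 0.6 kcal/mol (how far that range reaches from its median); such a margin covers the correction alone and says nothing of how accurate either reaction energy is. Here the rule by the count of molecules leaves -12.7 kcal/mol as it stands, and the calculation gives -13.4 kcal/mol: a gap of 0.7 kcal/mol, inside that rule's margin of 1.8 kcal/mol. With the class's median, -12.7 kcal/mol less 0.7 kcal/mol, the estimate for this step, -13.4 kcal/mol, meets the computed value to the tenth; here the class's rule comes nearer.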